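Three bonds have to be made or broken in `CC(=O)N(C)[C:4]1=[C:2](C)[CH2:6][CH:9]=[CH:3][CH2:10]1>>CC(=O)N(C)[c:4]1[c:2](C)[cH:6][cH:9][cH:3][cH:10]1.[H][H]`: H6-H10 forms, while H6-C6 and C10-H10 break. The step drawn here, read from left to right, is a loss of dihydrogen from a cyclohexa-1,4-diene to an arene. The reactant `CC(=O)N(C)[C:4]1=[C:2](C)[CH2:6][CH:9]=[CH:3][CH2:10]1` is a six-membered carbon ring, running C4, C2, C6, C9, C3, C10, with double bonds C2-C4 and C3-C9 and with C6 and C10 as its two methylene carbons, which lie opposite each other in the ring. H6 is bonded to C6 and H10 to C10, and each of these two carbons carries one further hydrogen. C4, a double-bonded ring carbon next to C10, bears the nitrogen of a tertiary amide, whose other two substituents are a methyl group and an acetyl group; C2, next to C6, bears a methyl group. In the dihydrogen `[H][H]`, H6 and H10 are bonded only to each other. The other product, `CC(=O)N(C)[c:4]1[cH:10][cH:3][cH:9][cH:6][c:2]1C`, holds a benzene ring: C6 and C10 each bear a single hydrogen, and C6-C2, C6-C9, C4-C10 and C10-C3 gain double-bond character, while C2-C4 and C3-C9 lose double-bond character. Electronic energies in the gas phase, barriers from the reactant at its lowest located minimum; both levels on geometries from B3LYP-D3(BJ)/def2-SVP. At B3LYP-D3(BJ)/def2-SVP this step's barrier is 47.0 kcal/mol, at B3LYP-D3(BJ)/def2-TZVP 47.7 kcal/mol: a move by +0.7 kcal/mol. Eight of ten of the 100 steps of its class computed alike show a move between +0.2 kcal/mol and +0.6 kcal/mol, with a median of +0.4 kcal/mol: this step lies over the upper end of that span. What carries over to a next step computed alike is the barrier at B3LYP-D3(BJ)/def2-SVP plus the class's median, with an allowance of 0.2 kcal/mol, as an estimate of the barrier at B3LYP-D3(BJ)/def2-TZVP: the sum lay that near in eight of ten or more of the steps counted. Left as it stands, this step's 47.0 kcal/mol at B3LYP-D3(BJ)/def2-SVP lies 0.7 kcal/mol from its barrier at B3LYP-D3(BJ)/def2-TZVP; the class's median added gives a sum of 47.4 kcal/mol, 0.3 kcal/mol away: outside the allowance. This step is not among the 100 steps counted.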